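`CO/[CH:7]=[CH:1]/[CH:5]=[CH2:8].COC(=O)[CH:4]=[CH2:6]`

The question: which atoms of this step are joined on the product side, which bonds are gone, and what sits at the reacting atoms?

A methoxy group sits on C7 and a methyl ester group sits on C4 in `CO/[CH:7]=[CH:1]/[CH:5]=[CH2:8].COC(=O)[CH:4]=[CH2:6]>>COC(=O)[C@@H:4]1[CH2:8][CH:5]=[CH:1][C@H:7](OC)[CH2:6]1`.

The step drawn here, read from left to right, is a Diels-Alder reaction.

The left side holds two molecules. One is a diene, a chain of four carbons with double bonds at C1-C7 and C8-C5 and a single bond at C5-C1, ending in a methylene at C8. The other is methyl acrylate, whose double bond C4-C6 ends in a methylene at C6. The right side holds one molecule, a cyclohexene. Its new bonds are C8-C4 and C7-C6, and they close a ring of six carbons in the sequence C4, C8, C5, C1, C7, C6. C5-C1 rises to a double bond, and C8-C5, C1-C7 and C4-C6 each drop to a single bond. No link between two atoms is gone outright. In the ring, C6 stands between the two carbons that bear the substituents, and C4 and C7 each carry one hydrogen and are drawn as stereocentres with a defined configuration.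

The comparison is of electronic energies in the gas phase; each reaction energy is taken between the separate, relaxed molecules of the two sides; the geometries come from B3LYP-D3(BJ)/def2-SVP and stay the same at both levels. From B3LYP-D3(BJ)/def2-SVP to B3LYP-D3(BJ)/def2-TZVP this step's reaction energy goes from -40.8 kcal/mol to -32.2 kcal/mol: a shift of +8.6 kcal/mol. For this class (4,069 counted steps), the shift has a median of +7.6 kcal/mol, eight of ten from +5.0 kcal/mol to +8.9 kcal/mol; this step, one of those counted, lies inside that span. With a further step of this class in hand, add 7.6 kcal/mol to the value at B3LYP-D3(BJ)/def2-SVP, and the result estimates its reaction energy at B3LYP-D3(BJ)/def2-TZVP, usually to within 2.6 kcal/mol (how far the span above reaches from its median); what the margin covers is the shift's spread among the counted steps, not the error of either level. Applied to this step, the rule turns -40.8 kcal/mol into -33.2 kcal/mol (plus 7.6 kcal/mol); at B3LYP-D3(BJ)/def2-TZVP the calculation gives -32.2 kcal/mol; the difference, 1.0 kcal/mol, is inside the margin.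

How often such an estimate holds was counted on some computed cases of the class; for further cases it may hold less often.

For steps of this kind the more reliable ωB97M-V/def2-TZVP puts the reaction energy about 10 kcal/mol lower than B3LYP-D3(BJ)/def2-TZVP does, which would make it about -42 kcal/mol for this step.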